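`[N-:1]=[N+:5]=[O:7].C[C:3](CC#N)=[CH2:4]`

Question: what happens to the barrier of the addition of nitrous oxide across an alkene when the group on C3 is changed from cyanomethyl to 1,3-dioxolan-2-yl?

The drawn structures give the starting point. The cyanomethyl member is `[N-:1]=[N+:5]=[O:7].C[C:3](CC#N)=[CH2:4]>>C[C@:3]1(CC#N)[N:1]=[N:5][O:7][CH2:4]1`, and the 1,3-dioxolan-2-yl member is `[N-:1]=[N+:5]=[O:7].C[C:3](C1OCCO1)=[CH2:4]>>C[C@:3]1(C2OCCO2)[N:1]=[N:5][O:7][CH2:4]1`. In both alkenes C3 carries a methyl group and the varied group, and C4 is a plain methylene end. Two bonds form in the same step: N1-C3 and O7-C4. They close a ring of five atoms, made up of C3, C4, O7, N5 and N1. C4-C3 drops to a single bond, and O7-N5 drops to a single bond as well. The change sits on C3, an atom that gains a bond. In the cyanomethyl group a methylene carbon stands between C3 and the cyano group. In the 1,3-dioxolan-2-yl group the carbon bonded to C3 is a ring carbon bearing two oxygens.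

From these structures the forecaster reasoned that the comparison would rest on inductive pull and on access to C3. It expected the ring carbon with its two oxygens to stand in the way of N1 at C3. The forecaster pictured the cyanomethyl arm as slender and free to swing aside. It expected the nitrile to draw electron density from the alkene somewhat more strongly through the bonds and through its dipole. That pull should help O7 engage C4 and should cost little at N1. The forecaster concluded that both effects would push the same way and that the cyanomethyl member would have the lower barrier. It reasoned that the gap would stay small, mistakenly calling both groups saturated and remote from the double bond, when the nitrile is unsaturated and each group is bonded directly to C3, through a saturated carbon.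

What follows is electronic energy at ωB97M-V/def2-TZVP on geometries from B3LYP-D3(BJ)/def2-SVP in the gas phase, with each barrier counted from the separated molecules, wherever nothing else is named. The blind forecast that the cyanomethyl member would have the lower barrier does not hold: the barrier in electronic energy above the separated molecules at ωB97M-V/def2-TZVP//B3LYP-D3(BJ)/def2-SVP in the gas phase for the cyanomethyl member, 30.5 kcal/mol, is higher than that for the 1,3-dioxolan-2-yl member, 28.8 kcal/mol. On the size of the gap, the blind forecast of 1.5 kcal/mol for the gap by which the cyanomethyl member would lie below the other, both barriers taken in electronic energy above the separated molecules at ωB97M-V/def2-TZVP//B3LYP-D3(BJ)/def2-SVP in the gas phase, came out 3.2 kcal/mol too large. In the calculation, the barrier in electronic energy above the separated molecules at ωB97M-V/def2-TZVP//B3LYP-D3(BJ)/def2-SVP in the gas phase of the 1,3-dioxolan-2-yl member lies 1.7 kcal/mol below that of the cyanomethyl member.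

Each member's transition state comes next, with the reacting atoms in a ring of five atoms. The varied group stands on C3. The bond to ask about is N1-C3, and then O7-C4 at the methylene end. As a measure of how far each bond has come, by bond order is meant the Wiberg bond order in the IAO basis, at B3LYP-D3(BJ)/def2-SVP. Set side by side, the two members are about the same in the mean share of their change in bond order that the two forming bonds have made, the share of its change in bond order that O7-C4 has made, the share of its change in bond order that N1-C3 has made and the synchronicity, all at the transition state.

The step ends in the ring product. There, the reaction energy in electronic energy between the separate, relaxed molecules of the two sides at ωB97M-V/def2-TZVP//B3LYP-D3(BJ)/def2-SVP in the gas phase for the 1,3-dioxolan-2-yl member, -13.7 kcal/mol, is lower than that for the cyanomethyl member, -11.4 kcal/mol. Taken at the level of the geometries themselves, the barrier in electronic energy above the separated molecules at B3LYP-D3(BJ)/def2-SVP in the gas phase for the 1,3-dioxolan-2-yl member, 23.6 kcal/mol, is lower than that for the cyanomethyl member, 25.1 kcal/mol.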